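The forecaster could see the two structures, the bonds that change and the question asked; it could see no number of the calculation. Partner A is `O=[C:3]=[CH:4]F`, which bears C3 and C4, and partner B is `CCOC[CH:8]=[O:1]`, which bears O1 and C8. C3 is bonded to an oxygen and to C4, by a double bond in each case, and C4 bears the fluorine. C8 is the carbonyl carbon of partner B, doubly bonded to O1 and bearing the ethoxymethyl group. The product as drawn holds a four-membered ring with one ring oxygen and a carbonyl group. Two bonds form, C3-O1 and C4-C8; C4-C3 drops to a single bond and C8-O1 drops to a single bond.

The forecaster reasoned that the cumulated carbonyl would pull charge away from C3 and make it strongly electrophilic. It reasoned that the fluorine on C4 would add to this by induction. The lone pair of O1 was expected to attack C3, with C3-O1 leading and close to formed at the transition state. C4-C8 was expected to lag and to stay long, with a partial positive charge left on C8. The forecaster judged the ethoxymethyl group roughly neutral. The forecaster thought the aldehyde carbonyl a poor nucleophile. It expected the four-membered ring to make the closure costly, and it expected the fluorine to ease that cost somewhat. A figure for the barrier would rest on these judgments. The forecaster reasoned that the progress of C3-O1 and that of C4-C8 should average out. It assumed an appreciably exothermic step, and it concluded that the transition state should be central.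

In the calculation, the path has a single stage, and the saddle point has a single imaginary frequency of 311i cm-1. Of the stretching of the two forming bonds in the imaginary mode, C4-C8 makes up 23%, and of the stretching of the two forming bonds in the imaginary mode, C3-O1 makes up 77%. For the new carbon-carbon bond, the calculation locates a C4-C8 distance of 1.54 Å at the product end of the path and a C4-C8 distance of 2.49 Å at the transition state. The forecast of 2.30 Å for C4-C8 was 0.19 Å too short. The new carbon-oxygen bond shows a C3-O1 distance of 1.37 Å at the product end of the path and a C3-O1 distance of 1.72 Å at the transition state. The forecast of 1.80 Å for C3-O1 was 0.08 Å too long, which counts as a hit.

How high is the climb to this geometry? The level is ωB97M-V/def2-TZVP//B3LYP-D3(BJ)/def2-SVP in the gas phase and the energies are given in electronic energy, unless something else is named; a barrier is counted from the separated molecules. Over the whole step the calculation gives a -46.2 kcal/mol reaction energy in electronic energy between the separate, relaxed molecules of the two sides at ωB97M-V/def2-TZVP//B3LYP-D3(BJ)/def2-SVP in the gas phase. The climb can be split into the cost of distorting each partner and the interaction between them. The 18.1 kcal/mol of electronic energy to distort partner A, the 4.9 kcal/mol of electronic energy to distort partner B and the electronic interaction energy of -14.3 kcal/mol between them add up to the barrier of 8.7 kcal/mol in electronic energy above the separated molecules at B3LYP-D3(BJ)/def2-SVP in the gas phase. The electronic distortion energy of partner B at B3LYP-D3(BJ)/def2-SVP in the gas phase, 4.9 kcal/mol, is smaller than that of partner A, 18.1 kcal/mol. The climb itself comes out as a barrier of 13.9 kcal/mol in electronic energy above the separated molecules at ωB97M-V/def2-TZVP//B3LYP-D3(BJ)/def2-SVP in the gas phase. The blind forecast of 27.0 kcal/mol for the barrier in electronic energy above the separated molecules at ωB97M-V/def2-TZVP//B3LYP-D3(BJ)/def2-SVP in the gas phase was 13.1 kcal/mol too high.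

How far have the bonds come at the saddle point? Bond orders are Wiberg bond orders in the IAO basis and charges are IAO charges, at B3LYP-D3(BJ)/def2-SVP. The two new bonds show C4-C8 with a bond order of 0.23 at the transition state and C3-O1 with a bond order of 0.49. The two drawn double bonds that take part show C4-C3 with a bond order of 1.38 and C8-O1 with a bond order of 1.49. C4-C8 has made 24% of its change in bond order, and C3-O1 has made 44% of its change in bond order. On average the two forming bonds stand at 34% of their change in bond order, and the same geometry has a synchronicity of 0.70 at the transition state. As to the position along the path, the blind forecast that the transition state would be central does not hold: the transition state is early.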